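Look first at what hangs on the reacting atoms. In `Cl[C:3]#[N+:1][O-:2]` the carbon C3 carries a chlorine, and it is joined through N1 to the oxygen O2, which bears the formal negative charge. In `O=C/[CH:9]=[CH:7]/c1ccco1` the alkene carbon C9 carries the aldehyde group, and C7 carries the furyl ring. What has to happen to reach `O=C[C@H:9]1[O:2][N:1]=[C:3](Cl)[C@@H:7]1c1ccco1`? C3-C7 forms and O2-C9 forms, C7-C9 drops to a single bond, and the triple bond C3-N1 drops to a double bond. At the saddle point the reacting atoms form a ring of five, and the aldehyde carbonyl group is s-cis to the reacting double bond C7-C9.

How high would you place the climb from the drawings alone? The forecaster reasoned that the chlorine pulls electron density from the dipole carbon and that the aldehyde leaves the alkene short of electrons. It thought that two such partners make no strong pairing, so the climb should be neither small nor large. The forecaster assumed that the s-cis form of the enal lies a little above the other form, and it expected that penalty to be carried into the saddle point. For the reaction energy, the forecaster argued that two sigma bonds replace two weaker pi bonds, so the step should release a good deal of energy. It expected the new ring and the lost conjugation of enal and furan to take back a part of that.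

Now you need a convention: what follows is electronic energy at ωB97M-V/def2-TZVP on geometries from B3LYP-D3(BJ)/def2-SVP in the gas phase wherever nothing else is named, with each barrier counted from the separated molecules. For this cycloaddition the calculation finds a barrier in electronic energy above the separated molecules at ωB97M-V/def2-TZVP//B3LYP-D3(BJ)/def2-SVP in the gas phase that comes to 9.1 kcal/mol. On the height of the climb, the blind forecast of 14.0 kcal/mol for the barrier in electronic energy above the separated molecules at ωB97M-V/def2-TZVP//B3LYP-D3(BJ)/def2-SVP in the gas phase was 4.9 kcal/mol too high. Across the whole step the product side comes out with a -51.7 kcal/mol reaction energy in electronic energy between the separate, relaxed molecules of the two sides at ωB97M-V/def2-TZVP//B3LYP-D3(BJ)/def2-SVP in the gas phase. The blind forecast of -38.0 kcal/mol for the reaction energy in electronic energy between the separate, relaxed molecules of the two sides at ωB97M-V/def2-TZVP//B3LYP-D3(BJ)/def2-SVP in the gas phase was 13.7 kcal/mol too high.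

Is that one number the barrier? It is one of several for the same saddle point: keeping the structures of the saddle point and of the minima on both sides as B3LYP-D3(BJ)/def2-SVP gave them, the barrier in electronic energy above the separated molecules in the gas phase is 4.2 kcal/mol at B3LYP-D3(BJ)/def2-SVP, 2.5 kcal/mol at B3LYP-D3(BJ)/6-31G(d), 8.1 kcal/mol at ωB97X-D/def2-SVP, 12.3 kcal/mol at ωB97X-D/def2-TZVP and 9.1 kcal/mol at ωB97M-V/def2-TZVP. Take the shifts against the geometry's own level one at a time. With the other small basis, in electronic energy in the gas phase, the change from B3LYP-D3(BJ)/def2-SVP to B3LYP-D3(BJ)/6-31G(d)//B3LYP-D3(BJ)/def2-SVP lowers the barrier, counted from the separated molecules, by 1.6 kcal/mol. With another functional, in electronic energy in the gas phase, the change from B3LYP-D3(BJ)/def2-SVP to ωB97X-D/def2-SVP//B3LYP-D3(BJ)/def2-SVP raises the barrier, counted from the separated molecules, by 3.9 kcal/mol. With that functional and the triple-zeta basis, in electronic energy in the gas phase, the change from B3LYP-D3(BJ)/def2-SVP to ωB97X-D/def2-TZVP//B3LYP-D3(BJ)/def2-SVP raises the barrier, counted from the separated molecules, by 8.1 kcal/mol.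

What does a medium do? For acetonitrile, going from the gas phase to a conductor-like polarizable continuum model of acetonitrile at B3LYP-D3(BJ)/def2-SVP, in electronic energy, raises the barrier, counted from the separated molecules, by 3.0 kcal/mol, while going from the gas phase to the SMD (solvation model based on density) continuum model of acetonitrile at B3LYP-D3(BJ)/def2-SVP, in electronic energy, raises the barrier, counted from the separated molecules, by 2.1 kcal/mol. For toluene, going from the gas phase to a conductor-like polarizable continuum model of toluene at B3LYP-D3(BJ)/def2-SVP, in electronic energy, raises the barrier, counted from the separated molecules, by 1.5 kcal/mol, and going from the gas phase to the SMD (solvation model based on density) continuum model of toluene at B3LYP-D3(BJ)/def2-SVP, in electronic energy, raises the barrier, counted from the separated molecules, by 1.6 kcal/mol.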